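`C[NH:7][OH:9].CC[C:4]#[N:1]`

Read as drawn, both reactions bring the same nitrile, `CC[C:4]#[N:1]`, with its ethyl group on C4, to a hydroxylamine whose nitrogen N7 bears one alkyl group. That partner is `C[NH:7][OH:9]` in the methyl member and `CC(C)[NH:7][OH:9]` in the isopropyl member. In each reaction C4-N7 forms, O9-H9 breaks and N1-H9 forms. H9 thus passes from O9 to N1, and the drawn product carries a formal positive charge on N7 and a formal negative charge on O9. The one change therefore sits directly on a reacting atom, the nitrogen that takes up the new bond to C4.

From the structures one would expect two effects to pull in opposite directions. The forecaster reasoned that the isopropyl group should be a slightly better electron donor than methyl, and that N7 would be marginally more nucleophilic. The forecaster judged that a branched group on a nitrogen turning tetrahedral would be hard to accommodate in a compact cyclic arrangement, and that this cost would exceed the small inductive gain. The forecaster concluded that the methyl member would have the lower barrier, and that a definite gap would separate the two members.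

Energies are given in electronic energy at ωB97M-V/def2-TZVP//B3LYP-D3(BJ)/def2-SVP in the gas phase, unless something else is named, and a barrier is counted from the complex of the two partners. The blind forecast that the methyl member would have the lower barrier does not hold: the barrier in electronic energy above the complex of the two partners at ωB97M-V/def2-TZVP//B3LYP-D3(BJ)/def2-SVP in the gas phase for the isopropyl member, 24.3 kcal/mol, is lower than that for the methyl member, 25.6 kcal/mol. On the size of the gap, the blind forecast of 2.0 kcal/mol for the gap by which the methyl member would lie below the other, both barriers taken in electronic energy above the complex of the two partners at ωB97M-V/def2-TZVP//B3LYP-D3(BJ)/def2-SVP in the gas phase, came out 3.3 kcal/mol too large. In the calculation, the barrier in electronic energy above the complex of the two partners at ωB97M-V/def2-TZVP//B3LYP-D3(BJ)/def2-SVP in the gas phase of the isopropyl member lies 1.3 kcal/mol below that of the methyl member.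

The transition states can now be taken one bond at a time. Bond orders are Wiberg bond orders in the IAO basis, at B3LYP-D3(BJ)/def2-SVP. The bond formed at the substituted nitrogen is the first one to ask about. For this bond, the share of its change in bond order that C4-N7 has made at the transition state of the methyl member, 66%, and the share of its change in bond order that N7-C4 has made at the transition state of the isopropyl member, 63%, are about the same. The proton's transfer comes next, beginning at the nitrile nitrogen: the share of its change in bond order that N1-H9 has made at the transition state of the methyl member, 63%, and the share of its change in bond order that H9-N1 has made at the transition state of the isopropyl member, 58%, are about the same. At the oxygen end of the transfer, the share of its change in bond order that O9-H9 has made at the transition state of the methyl member, 63%, and that at the transition state of the isopropyl member, 58%, are about the same. Over all three bonds, the mean share of their change in bond order that the three forming and breaking bonds have made at the transition state of the methyl member, 64%, and that at the transition state of the isopropyl member, 60%, are about the same.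

Each member's bonds can also be set against one another. At the transition state of the methyl member, C4-N7, N1-H9 and O9-H9 are about equally far along. In the other member, at the transition state of the isopropyl member, H9-N1 and O9-H9 are about equally far along. On how evenly the bonds change, the synchronicity at the transition state of the methyl member, 0.98, and that at the transition state of the isopropyl member, 0.97, are about the same. As for the position along the path, the transition state of the methyl member is late, and the transition state of the isopropyl member is central.

The end of the path remains. Here the reaction energy in electronic energy between the minima at the two ends of the path at ωB97M-V/def2-TZVP//B3LYP-D3(BJ)/def2-SVP in the gas phase for the methyl member, 17.9 kcal/mol, is higher than that for the isopropyl member, 15.6 kcal/mol.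

One further pair of barriers completes the comparison. The methyl member has a barrier of 20.5 kcal/mol in electronic energy above the complex of the two partners at B3LYP-D3(BJ)/def2-SVP in the gas phase for the methyl member. The isopropyl member has a barrier of 19.1 kcal/mol in electronic energy above the complex of the two partners at B3LYP-D3(BJ)/def2-SVP in the gas phase for the isopropyl member.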